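`C[C:7]([CH3:1])=[C:8](C)[CH-:3][N+:6]#[C:5]C1CC1`

What barrier and what reaction energy does the step below have at each of four levels of theory?

The answer starts from the groups on the reacting atoms. C5 carries a cyclopropyl ring and is triple-bonded to N6, which bears the formal positive charge. C3, on the other side of N6, bears one hydrogen and the formal negative charge. C3 is attached to C8, which carries a methyl group and is double-bonded to C7. C7 carries two methyl groups, and one of them contains C1, the carbon that holds H1.

The step as drawn is `C[C:7]([CH3:1])=[C:8](C)[CH-:3][N+:6]#[C:5]C1CC1>>C[C:7](=[CH2:1])/[C:8](C)=[CH:3]\[N:6]=[CH:5]\C1CC1`. As drawn, from left to right, this step is a [1,6] shift of hydrogen from a methyl group, cis to the dipole on the far carbon of the vinyl group, to the nitrile carbon of a C-vinyl nitrile ylide, giving a 2-azatriene. H1 moves from C1 to C5, so H1-C5 forms and H1-C1 breaks. In the same step C1-C7 rises to a double bond, C8-C3 rises to a double bond, C7-C8 drops to a single bond and C5-N6 drops from a triple to a double bond. The product carries no formal charges.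

The saddle point and the minima on both sides were optimised at B3LYP-D3(BJ)/def2-SVP, and every other level here is a single point on those geometries. How far does the barrier shift at each of these other levels? And how high is the barrier at each one? Here the level is B3LYP-D3(BJ)/def2-SVP in the gas phase, energies are told in electronic energy and a barrier is measured from the reactant at its lowest located minimum, save where something else is named.

Three other levels come in turn, one functional after another. The first is B3LYP/6-31G(d), and with B3LYP-D3(BJ)/def2-SVP as the reference, B3LYP/6-31G(d)//B3LYP-D3(BJ)/def2-SVP gives a barrier, counted from the reactant at its lowest located minimum, that is 1.7 kcal/mol higher, in electronic energy in the gas phase. The second, PBE0-D3(BJ)/def2-SVP, has another functional on the basis set of the geometry's own level, and with B3LYP-D3(BJ)/def2-SVP as the reference, PBE0-D3(BJ)/def2-SVP//B3LYP-D3(BJ)/def2-SVP gives a barrier, counted from the reactant at its lowest located minimum, that is 1.4 kcal/mol lower, in electronic energy in the gas phase. The third, ωB97M-V/def2-TZVP, differs in both functional and basis set, and with B3LYP-D3(BJ)/def2-SVP as the reference, ωB97M-V/def2-TZVP//B3LYP-D3(BJ)/def2-SVP gives a barrier, counted from the reactant at its lowest located minimum, that is 2.5 kcal/mol higher, in electronic energy in the gas phase.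

Now the barriers themselves, beginning with the geometry's own level. The step has a barrier that comes to 11.7 kcal/mol in electronic energy above the reactant at its lowest located minimum at B3LYP-D3(BJ)/def2-SVP in the gas phase. In the same order of levels, the calculation then has a barrier that comes to 13.4 kcal/mol in electronic energy above the reactant at its lowest located minimum at B3LYP/6-31G(d)//B3LYP-D3(BJ)/def2-SVP in the gas phase. Next comes a barrier that comes to 10.3 kcal/mol in electronic energy above the reactant at its lowest located minimum at PBE0-D3(BJ)/def2-SVP//B3LYP-D3(BJ)/def2-SVP in the gas phase. The last entry is a barrier that comes to 14.2 kcal/mol in electronic energy above the reactant at its lowest located minimum at ωB97M-V/def2-TZVP//B3LYP-D3(BJ)/def2-SVP in the gas phase.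

What remains is the energy between the two ends of the step. The geometry's own level gives a reaction energy of -22.6 kcal/mol in electronic energy between the reactant and the product, each at its lowest located minimum at B3LYP-D3(BJ)/def2-SVP in the gas phase. The next two levels give a reaction energy of -24.4 kcal/mol in electronic energy between the reactant and the product, each at its lowest located minimum at B3LYP/6-31G(d)//B3LYP-D3(BJ)/def2-SVP in the gas phase and a reaction energy of -22.2 kcal/mol in electronic energy between the reactant and the product, each at its lowest located minimum at PBE0-D3(BJ)/def2-SVP//B3LYP-D3(BJ)/def2-SVP in the gas phase. The last entry is a reaction energy of -26.7 kcal/mol in electronic energy between the reactant and the product, each at its lowest located minimum at ωB97M-V/def2-TZVP//B3LYP-D3(BJ)/def2-SVP in the gas phase.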